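Notes to self on this fork. Begin with the drawn molecules and the groups on the atoms that will react. One molecule is `Cl[C:4]#[N+:8][N-:3]c1ccccc1`. Its reacting chain runs C4, N8, N3: a chlorine sits on C4, a phenyl ring sits on N3, and N8 carries no group at all. As drawn, C4 has a triple bond to N8, N8 has a formal plus and N3 a formal minus. The other molecule is `COC(=O)O[CH:6]=[CH2:7]`, with a double bond between C6 and C7. C6 carries the oxygen of the methyl carbonate group and one hydrogen, and C7 is a plain methylene end.

The two ends of the chain, C4 and N3, each need one alkene carbon, and there are two ways to pair them. The path named substituted carbon at carbon is `Cl[C:4]#[N+:8][N-:3]c1ccccc1.COC(=O)O[CH:6]=[CH2:7]>>COC(=O)O[C@H:6]1[C:4](Cl)=[N:8][N:3](c2ccccc2)[CH2:7]1`: C4-C6 forms and N3-C7 forms, giving `COC(=O)O[C@@H]1CN(c2ccccc2)N=C1Cl`. There the carbon with the carbonate sits next to the carbon with the chlorine. The path named substituted carbon at nitrogen is `Cl[C:4]#[N+:8][N-:3]c1ccccc1.COC(=O)O[CH:6]=[CH2:7]>>COC(=O)O[C@H:6]1[N:3](c2ccccc2)[N:8]=[C:4](Cl)[CH2:7]1`: C4-C7 forms and N3-C6 forms, giving `COC(=O)O[C@@H:6]1[CH2:7][C:4](Cl)=[N:8][N:3]1c1ccccc1`. There the carbon with the carbonate sits next to the nitrogen with the phenyl ring. Each product holds a five-membered ring, and in each C6-C7 drops to a single bond and C4-N8 drops from a triple to a double bond.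

The forecaster reasoned that the carbonate oxygen would feed electron density into the double bond. It reasoned that C7 would then be the nucleophilic end and C6 the electrophilic end. The forecaster thought that the empty orbital of the dipole would be concentrated on C4 and that the chlorine would activate it further. The forecaster argued that the best orbital match would pair C4 with C7 and N3 with C6. The forecaster judged that the rival pairing would join two electrophilic carbons in a mismatch. The forecaster expected that the substituted carbon at nitrogen path would have the clearly lower barrier, and it guessed a size for the gap.

Here the level is ωB97M-V/def2-TZVP//B3LYP-D3(BJ)/def2-SVP in the gas phase, energies are told in electronic energy and a barrier is measured from the separated molecules, save where something else is named. The blind forecast that the substituted carbon at nitrogen path would have the lower barrier holds: the barrier in electronic energy above the separated molecules at ωB97M-V/def2-TZVP//B3LYP-D3(BJ)/def2-SVP in the gas phase on the substituted carbon at carbon path, 6.1 kcal/mol, is higher than that on the substituted carbon at nitrogen path, 3.6 kcal/mol. On the size of the gap, the blind forecast of 3.5 kcal/mol for the gap by which the substituted carbon at nitrogen path would lie below the other, both barriers taken in electronic energy above the separated molecules at ωB97M-V/def2-TZVP//B3LYP-D3(BJ)/def2-SVP in the gas phase, came out 1.0 kcal/mol too large, which counts as a hit.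

Now the saddle points themselves. On the substituted carbon at carbon path the reacting atoms form a ring of five atoms at the transition state. Bond orders are Wiberg bond orders in the IAO basis and charges are IAO charges, at B3LYP-D3(BJ)/def2-SVP. There, C4-C6 stands at 23% of its change in bond order at the transition state of the substituted carbon at carbon path, and N3-C7 stands at 19% of its change in bond order. Across the fork, C4-C7 stands at 21% of its change in bond order at the transition state of the substituted carbon at nitrogen path, and N3-C6 stands at 14% of its change in bond order. The transition state is early in both paths.

Setting the two paths side by side, the substituted carbon at nitrogen path is favoured over the substituted carbon at carbon path, of the paths computed. In one figure, the barrier in electronic energy above the separated molecules at ωB97M-V/def2-TZVP//B3LYP-D3(BJ)/def2-SVP in the gas phase of the substituted carbon at carbon path lies 2.5 kcal/mol above that of the substituted carbon at nitrogen path. The geometry's own level gets a line as well: the barrier in electronic energy above the separated molecules at B3LYP-D3(BJ)/def2-SVP in the gas phase on the substituted carbon at nitrogen path, -2.1 kcal/mol, is lower than that on the substituted carbon at carbon path, 1.4 kcal/mol. The two products differ too: the reaction energy in electronic energy between the separate, relaxed molecules of the two sides at ωB97M-V/def2-TZVP//B3LYP-D3(BJ)/def2-SVP in the gas phase on the substituted carbon at nitrogen path, -80.4 kcal/mol, is lower than that on the substituted carbon at carbon path, -73.8 kcal/mol.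

Now the charges at the two saddle points. The alkene carbons show 0.05 e on C6 at the transition state of the substituted carbon at carbon path and -0.31 e on C7. Across the fork they show 0.05 e on C6 at the transition state of the substituted carbon at nitrogen path and -0.33 e on C7. At the nitrogen end of the chain, the charge on N3 at the transition state of the substituted carbon at carbon path, -0.15 e, is more positive than that at the transition state of the substituted carbon at nitrogen path, -0.19 e. At the chlorine-bearing end, the charge on C4 at the transition state of the substituted carbon at carbon path, -0.08 e, is more negative than that at the transition state of the substituted carbon at nitrogen path, -0.04 e. Does the charge on C4 go along with the barrier in this pair?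

In this pair the lower barrier in electronic energy above the separated molecules at ωB97M-V/def2-TZVP//B3LYP-D3(BJ)/def2-SVP in the gas phase goes with the less negative charge on C4 at the transition state.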